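What does the step below make and break, atom by atom, and how does it stand among the steps of its class?

The diazo compound `C[CH:1]=[N+:2]=[N-:9]` carries a methyl group and one hydrogen on its carbon end C1, and its diazo unit runs C1, N2, N9, with N9 as the terminal nitrogen. The imine `C/[N:3]=[CH:7]/CC(F)F` carries a methyl group on N3, while C7 bears one hydrogen and a methylene carbon with a difluoromethyl group on it. The product is `C[C@@H:1]1[N:2]=[N:9][N:3](C)[C@@H:7]1CC(F)F`. As drawn, from left to right, this step is a 1,3-dipolar cycloaddition of a diazo compound to an imine.

Two bonds form: C1-C7 forms between the carbon end of the diazo compound and the imine carbon, and N9-N3 forms between the terminal nitrogen and the imine nitrogen. C1-N2 drops to a single bond, and C7-N3 drops to a single bond. The new ring has five atoms, in the order C1, N2, N9, N3, C7. The formal positive charge on N2 and the formal negative charge on N9 are gone, and the product bears no formal charges. N3 carries three single bonds, to its methyl group, to C7 and to N9. C1 and C7 are stereocentres in the product, each with one hydrogen and each drawn with a defined configuration.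

A reaction energy is the difference between the separate, relaxed molecules of the two sides; electronic energies in the gas phase are used throughout; the geometries come from B3LYP-D3(BJ)/def2-SVP and stay the same at both levels. At B3LYP-D3(BJ)/def2-SVP this step's reaction energy is -27.0 kcal/mol; at B3LYP-D3(BJ)/def2-TZVP it is -21.4 kcal/mol: a shift of +5.6 kcal/mol. For this class (68 counted steps), the same change of level shifts the reaction energy by +6.8 kcal/mol in the median, by +5.6 kcal/mol to +8.4 kcal/mol in eight of ten; among those counted, this step lies at the lower end of that span. On a further step of the class, its reaction energy at B3LYP-D3(BJ)/def2-SVP plus 6.8 kcal/mol stands for the one at B3LYP-D3(BJ)/def2-TZVP, usually to within 1.6 kcal/mol, as far as that span reaches from the median; what the margin covers is the shift's spread among the counted steps, not the error of either level. This step by the rule: -27.0 kcal/mol plus 6.8 kcal/mol comes to -20.2 kcal/mol; at B3LYP-D3(BJ)/def2-TZVP the calculation gives -21.4 kcal/mol; 1.2 kcal/mol apart, inside the margin.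

How often such an estimate holds was counted on some computed cases of the class; for further cases it may hold less often.

This step's reaction energy is better taken from ωB97M-V/def2-TZVP, which on the same geometries gives -30.1 kcal/mol.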